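Study note on one ring closure, straight from the drawing. `CCC[C:3](/[CH:8]=[CH:7]\[CH:1]=[CH:5]\C)=[C:6]=O>>CCC[C:3]1=[CH:8][CH:7]=[CH:1][C@@H:5](C)[C:6]1=O`. A propyl group sits on C3, and a methyl group and one hydrogen sit on C5. C3 is the ketene's outer carbon, doubly bonded to C6, and C6 carries the oxygen. C3 also carries a diene chain: C8 is doubly bonded to C7, C7 is singly bonded to C1, and C1 is doubly bonded to C5, the end carbon of the chain. The reactant is one open-chain molecule, and the reaction is intramolecular. C6-C5 forms, joining the ketene's central carbon to the diene's end carbon, and no bond breaks outright. The double bonds shift along the chain: C6-C3 drops to a single bond, C3-C8 rises to a double bond, C8-C7 drops to a single bond, C7-C1 rises to a double bond, and C1-C5 drops to a single bond. The product is a six-membered ring ketone. Its C6 now bears the ketone oxygen between two ring carbons, and C5 is a saturated ring carbon and a new stereocentre, bearing its methyl group and its hydrogen. A card (a summary in numbers, counted over reactions of one class) of this reaction's class rests on 33 reactions that we have computed ourselves; each is, as drawn, a six-electron ring closure of a dienylketene to a cyclohexa-2,4-dienone; they all start from a dienylketene with an (E) methyl group on the diene's end carbon and a group on the ketene's outer carbon. Energies are electronic energies at ωB97M-V/def2-TZVP//B3LYP-D3(BJ)/def2-SVP in the gas phase; a barrier counts from the minimum at the reactant end of the path. Half of the card's barriers lie under 8.9 kcal/mol, half over it; the middle eight tenths reach from 4.7 kcal/mol to 10.9 kcal/mol. On its own members, one left out at a time, the card's estimate errs by 1.6 kcal/mol on the mean and stays within two kcal/mol for 67% of them. Estimated from the other members alone, this reaction's barrier is 9.0 kcal/mol. 8.5 kcal/mol is the barrier from this reaction's own calculation. Against the card's middle eight tenths this barrier lies inside the span. The estimate came out 0.5 kcal/mol too high, a miss smaller than the card's mean error of 1.6 kcal/mol. At the saddle point, C6-C5: between 2.16 Å and 2.32 Å in eight of ten of the card's reactions, 2.23 Å by the card's estimate, 2.23 Å in the calculation.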